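What bonds change in the step `C/[N:5]=[C:2](\C1CCC1)[O:6][c:3]1ccccc1>>C[N:5]([C:2](C1CCC1)=[O:6])[c:3]1ccccc1`, and how high is its barrier?

C3-N5 has to be made and C3-O6 has to be broken. The step drawn here, read from left to right, is a Chapman rearrangement.

The reactant is an aryl imidate built around C2. C2 bears three substituents: a cyclobutyl group, whose ring holds four carbon atoms; O6, through a single bond; and N5, through a double bond. N5 has two bonding partners, C2 and a methyl group. O6 also has two, C2 and C3. C3 is the ring carbon through which a phenyl group is attached, and that ring of six carbon atoms carries no further substituent. Neither structure has a formal charge, and reactant and product are isomers.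

Read along the skeleton, the four reacting atoms form the chain N5, C2, O6, C3, with N5 and C3 at its two ends. C3-N5 forms between those two ends, and C3-O6 breaks, which detaches the phenyl group from O6 and leaves it bonded to N5. In the same step, O6-C2 rises to a double bond and C2-N5 drops to a single bond. The methyl group on N5 and the cyclobutyl group on C2 have no bond that changes, and each has the same attachment on both sides of the arrow.

The product is a tertiary amide. New in it are the bond between N5 and the phenyl carbon C3 and the carbonyl group made up of C2 and O6. N5 now bears three carbon substituents: the methyl group, the phenyl group and the acyl carbon C2.

Counted from the reactant at its lowest located minimum; in this class one molecule passes through the saddle point; all at B3LYP-D3(BJ)/def2-SVP, geometries and harmonic frequencies too, as an ideal gas at 298.15 K and 1 atm. Added here are the changes in zero-point energy and thermal enthalpy and the entropy term, which is minus the temperature times the change in entropy. In electronic energy 40.3 kcal/mol, in free energy 39.1 kcal/mol: this reaction's correction comes to -1.2 kcal/mol. 127 reactions counted for the class: a median correction of -1.0 kcal/mol, four in five between -1.7 kcal/mol and -0.5 kcal/mol; here it lies inside that range. Taking 1.0 kcal/mol off the electronic barrier of each of these reactions gave the one in free energy to within 0.7 kcal/mol in at least four cases in five: the margin to keep. Here: 40.3 kcal/mol less 1.0 kcal/mol leaves 39.3 kcal/mol, against 39.1 kcal/mol computed: 0.2 kcal/mol apart, inside the margin.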